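A trimethylsilyl group on one end of the azide, a methyl group and a cyano group on the two alkene carbons: that is what you see when you read `C[Si](C)(C)[N:1]=[N+:3]=[N-:6].C/[CH:7]=[CH:4]/C#N>>C[Si](C)(C)[N:1]1[N:3]=[N:6][C@H:4](C#N)[C@H:7]1C`. The step drawn here, read from left to right, is a 1,3-dipolar cycloaddition of an azide to an alkene.

What are the two molecules on the left? You have trimethylsilyl azide, `C[Si](C)(C)[N:1]=[N+:3]=[N-:6]`: a chain of three nitrogens, N1, N3 and N6, with the silicon on N1, a formal positive charge on N3 and a formal negative charge on N6. Its partner is `C/[CH:7]=[CH:4]/C#N`, a nitrile whose carbon-carbon double bond joins C7 and C4; you find the methyl group on C7 and the cyano group on C4, drawn on opposite sides of that double bond. And on the right? One molecule, `C[C@@H:7]1[C@@H:4](C#N)[N:6]=[N:3][N:1]1[Si](C)(C)C`, with no formal charges. Which bonds are new? N1-C7 forms, joining the silylated nitrogen to the methyl-bearing carbon, and N6-C4 forms, joining the end nitrogen to the cyano-bearing carbon. These two new bonds close a ring of five atoms. What is gone? The double bonds at N1-N3 and C7-C4: each drops to a single bond. In the ring, a double bond joins N3 and N6, while C4 and C7 each carry one hydrogen and are drawn as stereocentres.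

All energies are electronic energies in the gas phase; a reaction energy is the difference between the separate, relaxed molecules of the two sides; one set of geometries, optimised at B3LYP-D3(BJ)/def2-SVP, serves both levels. At M06-2X/def2-TZVP this step's reaction energy is -15.5 kcal/mol; at ωB97M-V/def2-TZVP it is -19.3 kcal/mol: the reaction energy shifts by -3.8 kcal/mol. For this class (636 counted steps), the median shift is -3.4 kcal/mol and eight of ten fall between -4.0 kcal/mol and -2.8 kcal/mol; this step, one of those counted, lies inside that span. For a further step in this class, the class's rule gives that step's reaction energy at ωB97M-V/def2-TZVP as the one at M06-2X/def2-TZVP less 3.4 kcal/mol, allowing 0.6 kcal/mol, that span's farthest reach from its median; what the margin covers is the shift's spread among the counted steps, not the error of either level. For this step the rule yields -15.5 kcal/mol less 3.4 kcal/mol, that is -18.9 kcal/mol; the value computed at ωB97M-V/def2-TZVP is -19.3 kcal/mol; the two values lie 0.4 kcal/mol apart, inside the margin.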